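`CO/[CH:2]=[CH:9]/[CH:3]=[CH2:8].O=[N+]([O-])[C:1]#[C:6]C(F)(F)F>>CO[C@@H:2]1[CH:9]=[CH:3][CH2:8][C:6](C(F)(F)F)=[C:1]1[N+](=O)[O-]`

`CC/[CH:2]=[CH:9]/[CH:3]=[CH2:8].O=[N+]([O-])[C:1]#[C:6]C(F)(F)F>>CC[C@@H:2]1[CH:9]=[CH:3][CH2:8][C:6](C(F)(F)F)=[C:1]1[N+](=O)[O-]`

The two reactions drawn here belong to one class: read from left to right, each is a Diels-Alder reaction with an alkyne as the dienophile.

What stays the same in both reactions is the alkyne and the four-carbon frame of the diene. The alkyne consists of C1 and C6, joined by a triple bond, with a nitro group on C1 and a trifluoromethyl group on C6. The diene is a chain of C2, C9, C3 and C8, in which the double bonds C2-C9 and C3-C8 are linked by the single bond C9-C3, and C8 is a methylene end. Two bonds form, C8-C6 and C2-C1, and no bond breaks. C3-C9 rises to a double bond. C8-C3 drops to a single bond, and C9-C2 drops to a single bond. C6-C1, a triple bond in the alkyne, is drawn as a double bond in the product.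

The one group that is changed sits on C2, at the diene terminus that forms the new bond to C1. The methoxy member has a methoxy group there, attached through its oxygen, and the ethyl member has an ethyl group, attached through its methylene carbon. Each product is a six-membered ring of C2, C9, C3, C8, C6 and C1 with two carbon-carbon double bonds. In it, C8 is a ring methylene and C2 is a stereocentre, drawn with a single configuration.

A barrier means, for both members, the height above the separated molecules; every barrier below is an electronic energy in the gas phase; which barrier is the lower is said only for gaps over 1.0 kcal/mol; no structure is optimised anew for either level: the geometries are those of B3LYP-D3(BJ)/def2-SVP.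

The methoxy member's barrier stands at 3.7 kcal/mol and the ethyl member's at 6.0 kcal/mol at M06-2X/def2-TZVP; between the two lies a gap of 2.3 kcal/mol, the methoxy member being the lower.

The barriers at ωB97M-V/def2-TZVP are 4.8 kcal/mol for the methoxy member and 7.1 kcal/mol for the ethyl member: the methoxy member has the lower barrier, by 2.3 kcal/mol.

From M06-2X/def2-TZVP to ωB97M-V/def2-TZVP the methoxy member's barrier moves by +1.1 kcal/mol and the ethyl member's by +1.1 kcal/mol; the gap, the ethyl member's barrier less the methoxy member's, stays at +2.3 kcal/mol: unchanged to the tenth.

Over 107 counted pairs, made of 150 reactions of this class, the same change of level moves a barrier by 0.3 kcal/mol in the median and a pair's gap by 0.2 kcal/mol, sizes without sign; eight of ten gaps move by 0.3 kcal/mol or less; where the gap is called at M06-2X/def2-TZVP, in 65 pairs, the order holds at ωB97M-V/def2-TZVP in 62, turns in none and is too close to call in 3; this pair is among those counted.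

For a further pair of this class, take the gap at M06-2X/def2-TZVP as the estimate of the gap at ωB97M-V/def2-TZVP, usually to within 0.3 kcal/mol; the barriers themselves move somewhat further: 0.3 kcal/mol in the median against 0.2 kcal/mol, less than twice as far; how true either level is lies outside these numbers.

Here the gap moves by 0.0 kcal/mol, which is within the allowance of 0.3 kcal/mol; the order of the two holds, with the methoxy member the lower at M06-2X/def2-TZVP as at ωB97M-V/def2-TZVP.

How often such an estimate holds was counted on some computed cases of the class; for further cases it may hold less often.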